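Start from what is drawn, and take nothing else on trust: `[CH2:9]=[S+:6][O-:4].C/[CH:5]=[CH:2]\C=O>>C[C@H:5]1[O:4][S:6][CH2:9][C@H:2]1C=O`. C2 carries the formyl group and C5 carries a methyl group, and the double bond C2-C5 joins them. In the dipole, C9 is a plain methylene end on S6, and S6 bears O4. The step drawn here, read from left to right, is a 1,3-dipolar cycloaddition of a sulfine (a thiocarbonyl oxide) to an alkene. Two bonds form, C9-C2 and O4-C5, and the product is a five-membered ring. C2-C5 drops to a single bond, and C9-S6 drops to a single bond. The saddle point at issue is the exo one.

How hard should the approach be? The forecaster reasoned that the aldehyde group should make C5 the most electron-poor alkene carbon. It reasoned, probably mistakenly, that C9 should be the natural nucleophilic end, which in a sulfine is usually taken to be the oxygen, and that joining C9 to C2 would therefore reverse the natural pairing. It expected this supposed mismatch to cost some energy. It expected the methyl group on C5 to resist the approaching oxygen. It judged that breaking the stiff carbon-sulfur pi bond and the alkene pi bond at once would demand a fair amount of distortion. It expected a barrier above the range for dipoles that are good nucleophiles. And how far down should the step lead? The forecaster reasoned that trading two pi bonds for two sigma bonds would release energy, and that the weak sulfur-oxygen bond and the lost conjugation would reduce the gain.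

A number needs its terms stated. Barriers are counted from the separated molecules; unless something else is named they are given in electronic energy, in the gas phase, at ωB97M-V/def2-TZVP//B3LYP-D3(BJ)/def2-SVP. How high is the saddle point on those terms? The calculation gives a barrier of 16.3 kcal/mol in electronic energy above the separated molecules at ωB97M-V/def2-TZVP//B3LYP-D3(BJ)/def2-SVP in the gas phase. Concerning that height, the blind forecast of 24.0 kcal/mol for the barrier in electronic energy above the separated molecules at ωB97M-V/def2-TZVP//B3LYP-D3(BJ)/def2-SVP in the gas phase lies 7.7 kcal/mol over the calculated value.

But is bare electronic energy the quantity one wants? With zero-point energy included, the saddle point shows a barrier of 17.9 kcal/mol in electronic energy with zero-point energy above the separated molecules at ωB97M-V/def2-TZVP//B3LYP-D3(BJ)/def2-SVP in the gas phase. The enthalpy of activation is the heat content of the saddle point minus that of the separated molecules, with vibrational and thermal terms included. For this step the calculation has a barrier of 17.2 kcal/mol in enthalpy above the separated molecules at ωB97M-V/def2-TZVP//B3LYP-D3(BJ)/def2-SVP in the gas phase. What does free energy say? The harmonic treatment yields a barrier of 30.3 kcal/mol in free energy (harmonic, 1 atm) above the separated molecules at ωB97M-V/def2-TZVP//B3LYP-D3(BJ)/def2-SVP in the gas phase. Do the low modes matter? Their separate treatment yields a barrier of 30.6 kcal/mol in free energy (low modes after Grimme, 1 atm) above the separated molecules at ωB97M-V/def2-TZVP//B3LYP-D3(BJ)/def2-SVP in the gas phase. And the standard state? The harmonic figure becomes a barrier of 28.4 kcal/mol in free energy (harmonic, 1 M) above the separated molecules at ωB97M-V/def2-TZVP//B3LYP-D3(BJ)/def2-SVP in the gas phase. The figure with treated low modes becomes a barrier of 28.7 kcal/mol in free energy (low modes after Grimme, 1 M) above the separated molecules at ωB97M-V/def2-TZVP//B3LYP-D3(BJ)/def2-SVP in the gas phase.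

How much rests on the method? Keeping the structures of the saddle point and of the minima on both sides as B3LYP-D3(BJ)/def2-SVP gave them, the barrier in electronic energy above the separated molecules in the gas phase is 6.2 kcal/mol at B3LYP-D3(BJ)/def2-SVP, 15.4 kcal/mol at M06-2X/def2-TZVP, 5.8 kcal/mol at PBE0-D3(BJ)/def2-SVP, 11.4 kcal/mol at ωB97X-D/def2-SVP and 16.3 kcal/mol at ωB97M-V/def2-TZVP. How far does each stand from the method that made the geometries? Taken one at a time, set against B3LYP-D3(BJ)/def2-SVP, M06-2X/def2-TZVP//B3LYP-D3(BJ)/def2-SVP raises the barrier, counted from the separated molecules, by 9.2 kcal/mol, both in electronic energy in the gas phase. Next, set against B3LYP-D3(BJ)/def2-SVP, ωB97X-D/def2-SVP//B3LYP-D3(BJ)/def2-SVP raises the barrier, counted from the separated molecules, by 5.2 kcal/mol, both in electronic energy in the gas phase. Then, set against B3LYP-D3(BJ)/def2-SVP, PBE0-D3(BJ)/def2-SVP//B3LYP-D3(BJ)/def2-SVP moves the barrier, counted from the separated molecules, by 0.4 kcal/mol, which counts as about the same, both in electronic energy in the gas phase.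

Where does the step lead? The step has a -35.2 kcal/mol reaction energy in electronic energy between the separate, relaxed molecules of the two sides at ωB97M-V/def2-TZVP//B3LYP-D3(BJ)/def2-SVP in the gas phase. The blind forecast of -27.0 kcal/mol for the reaction energy in electronic energy between the separate, relaxed molecules of the two sides at ωB97M-V/def2-TZVP//B3LYP-D3(BJ)/def2-SVP in the gas phase lies 8.2 kcal/mol over the calculated value. The path has a -29.6 kcal/mol reaction energy in electronic energy between the minima at the two ends of the path at ωB97M-V/def2-TZVP//B3LYP-D3(BJ)/def2-SVP in the gas phase. The same path also has a -33.8 kcal/mol reaction energy in electronic energy between the minima at the two ends of the path at B3LYP-D3(BJ)/def2-SVP in the gas phase.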